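`c1(O)ccc(C(OC[C@@H]2[C@@H](O)[C@@H]([C@@H](O)[C@@H](O2)[O:2][C@@H:8]2[CH2:3][CH2:4][CH2:6][CH2:1][C@H:5]2[OH:7])O)=O)cc1`

Start at the phenol hydroxyl, cross the aromatic ring to the ester carbonyl, and follow the ester oxygen and a methylene into the sugar ring. That ring carries free hydroxyls and, on the carbon beside its ring oxygen, the glycosidic oxygen O2. From O2 the path reaches C8, the first atom of a carbon ring that runs C8-C3-C4-C6-C1-C5, and the C5-C8 bond completes it. C5 holds the hydroxyl O7, and this carbon ring is the part that moves. The step is a cyclohexane ring leaving its chair. The chair is the one in which O2 on C8 is equatorial and O7 on C5 is equatorial. A neural network potential named OrbMol v2 gave the geometries and energies.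

The forecaster began from plain cyclohexane, reasoning that neighbouring substituents trans to each other left no axial strain to release and nothing to destabilise the chair. O7 and O2 sat gauche, and the forecaster judged that the hydroxyl on C5 very probably donated a hydrogen bond to O2 or to a nearby sugar hydroxyl, which steadied the start. At the barrier, the thinking went, flattening around the C8-C5 bond opened the O2-C8-C5-O7 torsion and stretched that contact, adding a touch to the climb. In the twist-boat the oxygens could keep a gauche torsion, so the forecaster reckoned the hydrogen bond largely survived and the end stayed near the parent value, perhaps a shade above it as the sugar on O2 avoided the flagpole-like ring hydrogens. The sugar and its distant ester were taken as followers, rotating about the glycosidic bond, and the electronegative substituents were judged to change ring stiffness only mildly. The commitment was a barrier just above the parent ring and an end state about as far above the start as in the parent.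

Now the calculation. A chair stands at the start and a twist-boat at the end. The scale is gas-phase electronic energy, from the first minimum. The path makes a climb of 11.0 kcal/mol to the saddle point. The barrier is that of one initial conformer. For the barrier the guess, 11.0 kcal/mol, equals what was computed. The step ends 5.6 kcal/mol above its start. The guess for end minus start, 5.9 kcal/mol, came out 0.3 kcal/mol too high. The ring's puckering amplitude moves from 0.57 Å through 0.59 Å at the top to 0.78 Å. The potential mimics ωB97M-V in def2-TZVPD. The twist-boat faces a barrier of 5.4 kcal/mol for the way back. The step stops short of the inverted chair, which was left out.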